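On seeing the two structures, the forecaster thought of the acid group on the proline ring before anything else. The step as drawn is `C(C(/C=C/C(CC)=O)(C)C)/C=C(/CC[CH:6]=[O:10])C.C1C[C:8](=[CH:11]CO1)[N:5]1CCC[C@H]1[C:1](=O)[OH:4]>>C(=O)(CC)/C=C/C(C)(C/C=C(/CC[C@H:6]([OH:10])[C@@H:11]1/[C:8](=[N+:5]2\[C@H]([C:1](=O)[O-:4])CCC2)CCOC1)C)C`. The step is an addition of a proline enamine to an aldehyde.

Here is what the drawing gives anyone. In the enamine partner, H4 is bonded to O4 of the carboxyl group, N5 is bonded to C8, and a double bond joins C8 and C11 in a six-membered ring that also holds an oxygen. The substrate ends in an aldehyde, C6 double-bonded to O10, and its long chain also carries an enone. Two bonds form, C6-C11 and O10-H4, and one breaks, H4-O4. In the product, N5 carries a positive charge and O4 a negative one.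

The forecaster reasoned that the acid would serve as an internal proton shuttle. It expected C11 to attack C6 while H4 moved across to O10. The forecaster argued that the gas phase would strongly penalise charge separation without that proton transfer. It reasoned that the transfer should leave the charge only partly separated. The forecaster judged the aldehyde carbon to be accessible. It thought the ring oxygen should slightly reduce the nucleophilicity of C11 through induction. It also assumed that the acid, touching the aldehyde oxygen beforehand, should keep the entropy loss small.

For the geometry, the forecaster reasoned that C6-C11 formation should be somewhat late because the product should not be strongly favoured. It expected the proton to be well advanced since the forming alkoxide should be much more basic than the carboxylate. The forecaster pictured H4 as shared between both oxygens, with H4-O4 stretched.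

The origin of both geometries and energies is OrbMol v2, a neural network potential. In what follows, gas-phase free energy (low modes after Grimme, 1 atm and 298 K) is meant, counted from the partners' complex.

The computation yields a barrier of 15.6 kcal/mol. The blind guess of 13.0 kcal/mol for the barrier lies 2.6 kcal/mol under the calculated value. For the step as a whole there is a reaction energy that comes to 2.0 kcal/mol between the minima at either end. Only one starting arrangement and conformer of the partners was followed.

Now the new carbon-carbon bond. The product has C6-C11 of length 1.57 Å at the end of the path, and the saddle point has C6-C11 at 1.94 Å at the transition state. The forecast of 1.92 Å for C6-C11 is 0.02 Å shorter than the calculated value.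

GFN2-xTB gave the Wiberg bond orders. Around C11, the saddle point shows a C6-C11 bond order of 0.47 in the transition state beside a C8-C11 bond order of 1.32. On the nitrogen side and in the aldehyde group, the same structure has an N5-C8 bond order of 1.37 and a C6-O10 bond order of 1.41. The carboxyl group there shows an O4-C1 bond order of 1.25. Around the proton, the bond orders are an O10-H4 bond order of 0.21 and an H4-O4 bond order of 0.62.

Then the lengths around H4. The acid on the reactant side has H4-O4 of length 0.98 Å at the path's reactant end. The hydroxyl group of the product has O10-H4 measuring 0.99 Å at the path's end. H4-O4 at the saddle point, 1.05 Å, is shorter than O10-H4, 1.41 Å. The blind guess of 1.25 Å for H4-O4 in the transition structure is 0.20 Å longer than the calculated value. The potential was fitted to ωB97M-V/def2-TZVPD. To agree with DFT on like steps, the energy of the saddle point was lowered by three tenths of a kcal/mol.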